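`Cl[C:9]1=[CH:6][CH:5]=[CH:4]C1.FC(F)C[CH:8]=[O:7]>>FC(F)C[C@H:8]1[C@@:9]2(Cl)C[C@H:4]([CH:5]=[CH:6]2)[O:7]1`

`Cl[C:9]1=[CH:6][CH:5]=[CH:4]C1.c1coc(C[CH:8]=[O:7])n1>>Cl[C@@:9]12C[C@@H:4]([CH:5]=[CH:6]1)[O:7][C@@H:8]2Cc1ncco1`

One class holds both reactions shown: taken from left to right as drawn, either one is a hetero-Diels-Alder reaction of a diene with a heterodienophile.

One group is swapped between the two drawings: the difluoromethyl group of the difluoromethyl member is the oxazol-2-yl group of the oxazol-2-yl member. On the left-hand side of each reaction stand two molecules. One is the same chlorinated cyclopentadiene in both members, with chlorine on C9, double bonds at C9-C6 and C5-C4, and an unlabelled methylene linking C4 to C9. The other is an aldehyde, with its carbonyl at C8-O7. On the right-hand side stands one bridged bicyclic molecule. Two bonds are new there: C9-C8 and C4-O7. They close a six-membered ring of C9, C6, C5, C4, O7 and C8, and the unlabelled methylene bridges C4 and C9 across it. No pair of atoms bonded on the left-hand side is parted on the right-hand side. C9-C6 drops to a single bond, C5-C4 drops to a single bond, and C8-O7 drops to a single bond, while C6-C5 rises to a double bond. The swapped group stands further off from these atoms. On both sides it hangs on a methylene carbon, and that methylene is bonded to C8.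

The reaction energies compared are electronic ones, for the gas phase; a reaction energy is, for both members, the difference between the separate, relaxed molecules of the two sides, left-hand side subtracted from right-hand side; structures are not part of the comparison: reactants and products are those optimised at B3LYP-D3(BJ)/def2-SVP for both levels; lower means further towards the negative; at 1.0 kcal/mol or less apart, two reaction energies are too close to call. At B3LYP/def2-SVP the difluoromethyl member shows a reaction energy of -4.3 kcal/mol, the oxazol-2-yl member one of -2.3 kcal/mol: a difference of 2.0 kcal/mol, and the difluoromethyl member lies lower. At B3LYP-D3(BJ)/def2-SVP, -12.0 kcal/mol is computed as the reaction energy of the difluoromethyl member, -11.2 kcal/mol as that of the oxazol-2-yl member; with a difference of 0.8 kcal/mol no lower member is named. The difference, the oxazol-2-yl member's reaction energy less the difluoromethyl member's, is what a formal exchange would cost or give: the oxazol-2-yl member's reaction forwards together with the difluoromethyl member's backwards. The shifts from B3LYP/def2-SVP to B3LYP-D3(BJ)/def2-SVP are -7.7 kcal/mol (the difluoromethyl member) and -8.9 kcal/mol (the oxazol-2-yl member): the difference goes from +2.0 kcal/mol to +0.8 kcal/mol, a change of 1.2 kcal/mol. For this class the count runs over 1,499 pairs, which draw on 1,358 reactions: 0.4 kcal/mol is the median size of a difference's change, 6.8 kcal/mol that of a reaction energy's shift; in eight pairs out of ten the change is 1.3 kcal/mol or less; a lower member can be named at B3LYP/def2-SVP in 1,148 pairs: at B3LYP-D3(BJ)/def2-SVP the same member is lower in 1,013, the other in 6, and the call is too close in 129; this pair was itself counted for the class. Looking ahead to the next pair of this class, the difference at B3LYP-D3(BJ)/def2-SVP can be put equal to the one at B3LYP/def2-SVP, a rule that is off by 1.3 kcal/mol or less eight times out of ten; the lower member stays the lower in 1,013 of 1,148 pairs that can be ranked; one reaction energy alone shifts by 6.8 kcal/mol in the median, at least double the 0.4 kcal/mol of a difference; agreement between the two settings is counted; the accuracy of either level is a separate matter. The rule, applied to this pair, misses by 1.2 kcal/mol, within the 1.3 kcal/mol allowed; and a ranking is possible at B3LYP/def2-SVP (the difluoromethyl member lower) but not at B3LYP-D3(BJ)/def2-SVP.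

How often such an estimate holds was counted on some computed cases of the class; for further cases it may hold less often.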